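Read off the drawing, `CC(=O)[C@@H]1[C@@H](C(F)(F)F)[C@H:3]2[C:1](=O)[O:6][C@@H:5]1[CH:4]=[CH:8]2>>O=[C:1]=[O:6].CC(=O)[C@@H]1[C@@H](C(F)(F)F)[CH:3]=[CH:8][CH:4]=[CH:5]1`, a trifluoromethyl group sits on the ring carbon next to C3, and an acetyl group, attached through its carbonyl carbon, sits on the ring carbon next to C5. Those two substituted carbons are bonded to each other, and neither group stands directly on a reacting atom. The reactant is one molecule in which C3 and C5 are linked by three bridges: the two substituted carbons, the double bond between C8 and C4, and an ester link running from C3 through C1 and O6 to C5, with a carbonyl oxygen on C1. C3 and C5 each carry one hydrogen, as do C8 and C4. In the reaction this one molecule comes apart into two. C3-C1 breaks and C5-O6 breaks, and the ester link departs as carbon dioxide, in which O6-C1 rises to a double bond. In the carbon ring, C3-C8 rises to a double bond, C4-C5 rises to a double bond, and C8-C4 drops to a single bond. C3 and C5 now each bear a double bond in place of the ester link. The other product is a ring of six carbons holding a diene. 34 reactions that we have computed ourselves make up a card (the numbers of one class's reactions, counted together) of this reaction's class: each is, as drawn, a retro-Diels-Alder loss of carbon dioxide from the bicyclic adduct of a 2-pyrone and an alkene; they all start from the adduct of 2-pyrone and an (E)-1,2-disubstituted alkene. Energies are electronic energies at ωB97M-V/def2-TZVP//B3LYP-D3(BJ)/def2-SVP in the gas phase; a barrier counts from the minimum at the reactant end of the path. From 38.1 kcal/mol to 40.4 kcal/mol run the middle eight tenths of the card's barriers; the median of all is 39.5 kcal/mol. Tried on its own members, each left out in turn, the median of the others misses the calculated barrier by 0.8 kcal/mol on the mean; 94% of these estimates lie within two kcal/mol. For this reaction, left out of the count, the card says 39.5 kcal/mol. This reaction's own calculation finds a barrier of 39.3 kcal/mol. The range of eight in ten of the card's barriers has this one inside it. The estimate missed by 0.2 kcal/mol, too high; that is smaller than the card's mean error of 0.8 kcal/mol. At the saddle point, for C3-C1 the card's middle eight tenths run from 1.77 Å to 1.81 Å, the card's estimate is 1.78 Å, the calculated length 1.79 Å; for C5-O6 the card's middle eight tenths run from 2.15 Å to 2.21 Å, the card's estimate is 2.18 Å, the calculated length 2.16 Å.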